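`CC[C:5]#[N+:9][N-:6]C.N#C[C:8]#[C:3]C#N`

Question: what does the exchange of one group on C5 do to the ring closure between `CC[C:5]#[N+:9][N-:6]C` and `N#CC#CC#N`?

The single change is that group: ethyl in `CC[C:5]#[N+:9][N-:6]C`, trifluoromethyl in `C[N-:6][N+:9]#[C:5]C(F)(F)F`. The partner `N#CC#CC#N` stays as it is, and so does the methyl group on N6. The ethyl member runs as `CC[C:5]#[N+:9][N-:6]C.N#C[C:8]#[C:3]C#N>>CC[c:5]1[n:9][n:6](C)[c:3](C#N)[c:8]1C#N`, the trifluoromethyl member as `C[N-:6][N+:9]#[C:5]C(F)(F)F.N#C[C:8]#[C:3]C#N>>C[n:6]1[n:9][c:5](C(F)(F)F)[c:8](C#N)[c:3]1C#N`. The labels mark the same atoms in both. N9 stands between C5 and N6; it carries the formal positive charge, and N6 carries the formal negative one. C8 and C3 are the two carbons of the triple bond in the partner, each bearing a cyano group. C5-C8 forms, N6-C3 forms, and a five-membered ring closes in the drawn product. That ring carries the varied group on C5, the methyl group on N6 and cyano groups on C8 and C3. The varied group sits directly on C5, an atom that gains a bond.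

How high is the barrier with each group? Which of the two new bonds has come further at each transition state? How evenly do the bonds change, and does the charge on C5, the atom that carries the group, differ between the members?

Unless something else is named, an energy here is an electronic energy at ωB97M-V/def2-TZVP on geometries from B3LYP-D3(BJ)/def2-SVP in the gas phase, and a barrier is counted from the separated molecules. In the calculation, going from the trifluoromethyl member to the ethyl member lowers the barrier in electronic energy above the separated molecules at ωB97M-V/def2-TZVP//B3LYP-D3(BJ)/def2-SVP in the gas phase by 8.1 kcal/mol, from 3.3 kcal/mol to -4.8 kcal/mol.

Now the two transition states. Charges are IAO charges and bond orders are Wiberg bond orders in the IAO basis, at B3LYP-D3(BJ)/def2-SVP. The group stands on C5. The bond to ask about next is C5-C8, with N6-C3 beside it. At the transition state of the ethyl member, C5-C8 and N6-C3 are about equally far along, and at the transition state of the trifluoromethyl member, C5-C8 and N6-C3 are about equally far along. For the evenness of the change, the synchronicity at the transition state of the ethyl member, 0.98, is larger than that at the transition state of the trifluoromethyl member, 0.86. The transition state is early in both members, and the two members are about the same in the mean share of their change in bond order that the two forming bonds have made and the charge on C3, all at the transition state.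

Next come the atoms at the two ends of C5-C8. At the carbon that bears the group, the charge on C5 at the transition state of the ethyl member, 0.06 e, is more positive than that at the transition state of the trifluoromethyl member, -0.05 e. On the carbon from the triple bond that meets it, the charge on C8 at the transition state of the trifluoromethyl member, -0.03 e, is more positive than that at the transition state of the ethyl member, -0.06 e.

The step ends at `CCc1nn(C)c(C#N)c1C#N` and `Cn1nc(C(F)(F)F)c(C#N)c1C#N`, and the reaction energy in electronic energy between the separate, relaxed molecules of the two sides at ωB97M-V/def2-TZVP//B3LYP-D3(BJ)/def2-SVP in the gas phase for the trifluoromethyl member, -119.3 kcal/mol, is higher than that for the ethyl member, -121.6 kcal/mol. Taken from the energies of the geometry optimisation itself, the barrier in electronic energy above the separated molecules at B3LYP-D3(BJ)/def2-SVP in the gas phase for the ethyl member, -7.7 kcal/mol, is lower than that for the trifluoromethyl member, -0.4 kcal/mol.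

There remains N6-C3, the other new bond, with the formal negative charge drawn on N6. The charge on N6 at the transition state of the ethyl member, -0.20 e, is more negative than that at the transition state of the trifluoromethyl member, -0.13 e. Does the charge on N6 at the transition state go along with the barrier in this pair?

In this pair the lower barrier in electronic energy above the separated molecules at ωB97M-V/def2-TZVP//B3LYP-D3(BJ)/def2-SVP in the gas phase goes with the more negative charge on N6 at the transition state.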